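On seeing `c12c(cccc1)nc(C(F)(F)F)nc2N(C(C)(C)C)[C:7](=[O:9])[O:2][C:4]([CH3:1])(C)C>>[C:4](=[CH2:1])(C)C.CC(C)(N([C:7]([OH:9])=[O:2])c1c2c(nc(n1)C(F)(F)F)cccc2)C`, the forecaster thought that the tertiary carbon C4 should develop substantial carbocation character. The forecaster reasoned that the methyl groups on C4 would stabilise that centre and that the carboxyl unit would carry partial negative charge. It expected cleavage of C4-O2 to outrun proton transfer and that bond to be stretched well beyond its normal length.

What of the hydrogen? The forecaster expected H1 to lie somewhat closer to C1 than to O9, because a tertiary cation-like centre should be quite acidic and the carbonyl oxygen should be a reasonable base.

How high should the whole step be? The forecaster judged a plain tert-butyl ester in the gas phase to be the yardstick, since nothing there would support the charge separation. It reasoned that a carbamate nitrogen would normally bring the barrier down by making the carbonyl oxygen more basic and the leaving unit better. It thought the electron-poor fused ring with its trifluoromethyl group would draw on the nitrogen lone pair and reduce the basicity of O9. It reasoned that the same ring would stabilise the departing negative charge and so help slightly, since cleavage of C4-O2 was pictured as the more advanced change. It also expected the tert-butyl group on nitrogen and the fused ring to twist the carbamate and raise the energy of the reactant somewhat. The forecaster concluded that the barrier should lie a little below that of a plain ester.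

The reaction is a loss of isobutene from a tert-butyl carbamate. The origin of both energies and geometries is OrbMol v2, which is a neural network potential. The potential aims to copy ωB97M-V in def2-TZVPD. The electronic energies were corrected by a small network trained on similar steps at the potential's target DFT level. The zero is the minimum on the reactant side, in gas-phase electronic energy.

So how high is the step? The calculation returns a 41.4 kcal/mol barrier. The blind forecast of 38.0 kcal/mol for the barrier ended up 3.4 kcal/mol too low. And what separates the two sides of the step? Between them stands an energy of reaction of 13.7 kcal/mol between the two end minima, the products lying together as one complex. One starting conformer lies behind the barrier.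

The drawing itself says that O9-H1 forms while C4-O2 and C1-H1 break. It gives no measure of any of them at the saddle point. The Wiberg bond orders come from GFN2-xTB.

What remains of C4-O2 there? The reactant has C4-O2 of length 1.46 Å at the reactant end of the path, and the optimised saddle point has C4-O2 at 2.20 Å at the saddle point. The forecast of 2.35 Å for C4-O2 turned out 0.15 Å too long. The same contact carries a C4-O2 bond order of 0.19.

What has the receiving oxygen gained? The calculation returns O9-H1 at 1.38 Å at the transition state and an O9-H1 bond order of 0.29. For comparison, the product shows O9-H1 measuring 0.98 Å at the product end of the path.

The remaining bonds need checking too, since a hydrogen and a carbon-oxygen bond are only part of the ring of changes. Around C7 the computed structure carries a C7-O9 bond order of 1.34 at the transition state and an O2-C7 bond order of 1.43. The isobutene fragment carries a C4-C1 bond order of 1.38.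

One bond remains to be asked about, the one that gives up H1. It shows a C1-H1 bond order of 0.53. Its length in the reactant is given by a C1-H1 distance of 1.09 Å at the reactant end of the path, and the saddle point has C1-H1 at 1.26 Å at the saddle point. The forecast of 1.28 Å for C1-H1 was 0.02 Å too long. Zero-point energy is missing from the electronic energies, while a hydrogen moves in this step.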